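`[H]/[O+:8]=[C-:1]/[C:9](=C)[C:5](=O)O`

Start with what you can read off the drawing. C9 carries two groups beside its bond to C1: a methylene end, held by a double bond, and the carboxylic acid group, whose carbon is C5. And its neighbour? C1 bears O8 through a double bond and has no hydrogen of its own; you see a formal minus charge on C1, a formal plus charge on O8, and a hydrogen on O8. The reaction as drawn is `[H]/[O+:8]=[C-:1]/[C:9](=C)[C:5](=O)O>>C=[C:9]=[C:1]([OH:8])[C:5](=O)O`. The class of this step gathers steps that start from one molecule, drawn from a public data set and recomputed alike, in each of which, as here, a carbon-carbon bond forms, a carbon-carbon bond breaks, a carbon-carbon single bond becomes a double bond and a carbon-oxygen double bond becomes a single bond. In the steps of one class the same bonds change and the same ones share an atom; the members have at most 10 non-hydrogen atoms.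

Where does the carboxylic acid group go? It leaves C9 and joins C1: C5-C9 breaks and C1-C5 forms. And what happens at C1? C1-O8 drops to a single bond and C1-C9 rises to a double bond. What is new in the product? C1 now bears a hydroxyl group and the carboxylic acid group, C9 has a double bond on each side, making an allene, and the formal charges are gone. At the saddle point, three of the four labelled atoms form a ring and the fourth lies outside it.

Counted from the minimum at the reactant end of the path: electronic energies, gas phase, geometries from B3LYP-D3(BJ)/def2-SVP throughout. This step's barrier reads 31.4 kcal/mol at B3LYP-D3(BJ)/def2-SVP and 33.8 kcal/mol at ωB97M-V/def2-TZVP, a move by +2.4 kcal/mol. The 62 steps of its class computed alike show +2.4 kcal/mol in the median for that change, eight of ten between +0.4 kcal/mol and +3.7 kcal/mol: this step lies inside that span. Take the barrier at B3LYP-D3(BJ)/def2-SVP of a next step computed alike and add the median of its class; the barrier at ωB97M-V/def2-TZVP should lie within 2.0 kcal/mol of that: eight of ten or more of the counted steps lay inside. With nothing added this step's barriers at B3LYP-D3(BJ)/def2-SVP and at ωB97M-V/def2-TZVP lie 2.4 kcal/mol apart; adding the median gives 33.8 kcal/mol and leaves 0.0 kcal/mol: within the allowance. This step is one of the 62 steps counted.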